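Two bonds have to be made in `C[C:7](C)=[N+:8]=[N-:4].O=[N+]([O-])c1ccc(C[C:5]#[CH:6])cc1>>C[C:7]1(C)[N:8]=[N:4][C:5](Cc2ccc([N+](=O)[O-])cc2)=[CH:6]1`: C7-C6 forms, N4-C5 forms, and none is drawn as breaking outright. C7 carries two methyl groups and is bonded to N8, which is bonded to N4; C6 is the terminal alkyne carbon, and C5 bears the nitrophenylmethyl group. The C7-N8 bond drops to a single bond. C6-C5, drawn triple on the left, is drawn double on the right. The product holds a five-membered ring of C7, N8, N4, C5 and C6. The step drawn here, read from left to right, is a 1,3-dipolar cycloaddition of a diazo compound to an alkyne.

The saddle point, where the reacting atoms form a ring of five atoms, and the minima on both sides were optimised at B3LYP-D3(BJ)/def2-SVP in the gas phase; every other level enters as a single point on those geometries. How high is the barrier to this ring closure? What does each level give, and how far does each differ from the level of the geometry? Here the level is B3LYP-D3(BJ)/def2-SVP in the gas phase, energies are told in electronic energy and a barrier is measured from the separated molecules, save where something else is named. The calculation arrives at a barrier of 8.5 kcal/mol above the separated molecules, in electronic energy at B3LYP-D3(BJ)/def2-SVP in the gas phase. The single points open with a barrier of 15.8 kcal/mol above the separated molecules, in electronic energy at B3LYP/def2-SVP//B3LYP-D3(BJ)/def2-SVP in the gas phase. A change of basis set brings a barrier of 7.4 kcal/mol above the separated molecules, in electronic energy at B3LYP-D3(BJ)/6-31G(d)//B3LYP-D3(BJ)/def2-SVP in the gas phase. Another basis set brings a barrier of 10.6 kcal/mol above the separated molecules, in electronic energy at B3LYP-D3(BJ)/def2-TZVP//B3LYP-D3(BJ)/def2-SVP in the gas phase. The saddle point then carries a barrier of 10.7 kcal/mol above the separated molecules, in electronic energy at M06-2X/6-31G(d)//B3LYP-D3(BJ)/def2-SVP in the gas phase. The remaining single point yields a barrier of 11.7 kcal/mol above the separated molecules, in electronic energy at ωB97X-D/def2-SVP//B3LYP-D3(BJ)/def2-SVP in the gas phase.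

Now the energy of the whole step, from the two molecules on the left to the product on the right. The calculation places it at a reaction energy of -57.7 kcal/mol between the separate, relaxed molecules of the two sides, in electronic energy at B3LYP-D3(BJ)/def2-SVP in the gas phase. The single points open with a reaction energy of -50.5 kcal/mol between the separate, relaxed molecules of the two sides, in electronic energy at B3LYP/def2-SVP//B3LYP-D3(BJ)/def2-SVP in the gas phase. Next comes a reaction energy of -61.2 kcal/mol between the separate, relaxed molecules of the two sides, in electronic energy at B3LYP-D3(BJ)/6-31G(d)//B3LYP-D3(BJ)/def2-SVP in the gas phase. The step then shows a reaction energy of -52.8 kcal/mol between the separate, relaxed molecules of the two sides, in electronic energy at B3LYP-D3(BJ)/def2-TZVP//B3LYP-D3(BJ)/def2-SVP in the gas phase. Another single point yields a reaction energy of -63.0 kcal/mol between the separate, relaxed molecules of the two sides, in electronic energy at M06-2X/6-31G(d)//B3LYP-D3(BJ)/def2-SVP in the gas phase. The remaining one yields a reaction energy of -63.6 kcal/mol between the separate, relaxed molecules of the two sides, in electronic energy at ωB97X-D/def2-SVP//B3LYP-D3(BJ)/def2-SVP in the gas phase.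

What part of the barrier belongs to the dispersion term? At B3LYP-D3(BJ)/def2-SVP, in electronic energy, the D3(BJ) dispersion term lowers the barrier, counted from the separated molecules, by 7.3 kcal/mol. How far does each of the other levels lie from the level of the geometry? Where only the basis set differs, with B3LYP-D3(BJ)/def2-SVP as the reference, B3LYP-D3(BJ)/6-31G(d)//B3LYP-D3(BJ)/def2-SVP gives a barrier, counted from the separated molecules, that is 1.1 kcal/mol lower, in electronic energy in the gas phase. For the second basis set, with B3LYP-D3(BJ)/def2-SVP as the reference, B3LYP-D3(BJ)/def2-TZVP//B3LYP-D3(BJ)/def2-SVP gives a barrier, counted from the separated molecules, that is 2.1 kcal/mol higher, in electronic energy in the gas phase. Of the two remaining levels, the shift of the former is plain: with B3LYP-D3(BJ)/def2-SVP as the reference, M06-2X/6-31G(d)//B3LYP-D3(BJ)/def2-SVP gives a barrier, counted from the separated molecules, that is 2.2 kcal/mol higher, in electronic energy in the gas phase. Finally, with B3LYP-D3(BJ)/def2-SVP as the reference, ωB97X-D/def2-SVP//B3LYP-D3(BJ)/def2-SVP gives a barrier, counted from the separated molecules, that is 3.2 kcal/mol higher, in electronic energy in the gas phase.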